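`[Pd+:6]([c:1]1nc2ncnc-2c(N(Cc2ccc(cc2)C(O)=O)C)[nH]1)(<-[P:4](C(C)(C)C)(C(C)(C)C)C(C)(C)C)<-[OH:2][B-:3]1([c:5]2ccc(F)cc2)OCCO1`

Across this step the fused heteroaryl stays on Pd6 through C1, O2 stays on both Pd6 and B3, and the ring built from ethylene glycol stays on B3 through its oxygens. The step is `[Pd+:6]([c:1]1nc2ncnc-2c(N(Cc2ccc(cc2)C(O)=O)C)[nH]1)(<-[P:4](C(C)(C)C)(C(C)(C)C)C(C)(C)C)<-[OH:2][B-:3]1([c:5]2ccc(F)cc2)OCCO1>>[Pd:6](<-[P:4](C(C)(C)C)(C(C)(C)C)C(C)(C)C)(<-[OH:2][B:3]1OCCO1)([c:5]1ccc(cc1)F)[c:1]1[nH]c(N(Cc2ccc(C(=O)O)cc2)C)c2ncnc-2n1`. The change drawn is a transmetalation from a bound boronate. The heteroaryl joins a five-membered ring to a six-membered ring, and C1 belongs to the six-membered ring, between a bare ring nitrogen and a ring nitrogen carrying hydrogen. A ring carbon further round bears a tertiary amine, whose nitrogen holds a methyl group and a benzyl group with a carboxylic acid at the para position. Pd6 carries tri-tert-butylphosphine through P4. Coordinates and energies were produced by a neural network potential named OrbMol v2. On the left of the arrow, B3 carries a negative charge and holds O2, the ring oxygens and the para-fluorophenyl group through C5, while Pd6 carries a positive charge. On the right, both centres are neutral, and the para-fluorophenyl group is the group that has moved. C5 leaves B3 for Pd6. The drawing leaves it out, but C5 bridges B3 and Pd6 from the start. This is one step of the cycle, from a complex treated as already formed. The drawing leaves several matters open. How far has the aryl transfer gone at the top? How do the atoms on Pd6 sit there? Does O2 tighten onto B3 as the aryl group departs, and when does B3 reach its trigonal shape? What does the step cost, and where does it end?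

Pd6-C5 is 2.39 Å at the outset, 2.16 Å at the top and 2.04 Å at the finish. C5-B3 moves from 1.64 Å at the outset to 1.99 Å at the top. At the top the four atoms on Pd6 pair off, C5 across from P4 and O2 across from C1. Pd6-C1 is 1.94 Å at the outset, 1.95 Å at the top and 1.96 Å at the finish. At the top Pd6-P4 stands at 2.40 Å; it is 2.34 Å at the outset and 2.46 Å at the finish. B3-O2 runs from 1.56 Å at the outset to 1.46 Å at the top and to 1.38 Å at the finish. The sum of the three oxygen-boron-oxygen angles at B3 reads 342° at the top, against 325° at the outset and 360° at the finish. The potential mimics ωB97M-V in def2-TZVPD. The energies now complete the picture of the transfer. Barriers count from the first minimum, as gas-phase electronic energy. The aryl transfer requires a climb of 9.2 kcal/mol to the saddle point. One initial conformer lies behind the barrier. The step ends 3.8 kcal/mol below its start, leaving a return barrier of 13.0 kcal/mol.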